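A: In `C[C:7]1=[CH:9][S:4][C@H:5]1Oc1ccccc1>>C/[C:7]([CH:9]=[S:4])=[CH:5]\Oc1ccccc1`, one bond has to break, S4-C5. Around it, S4-C9 rises to a double bond, C7-C5 rises to a double bond and C9-C7 drops to a single bond.

B: Does any new bond join atoms that were apart in the reactant?

A: None does. S4 stays on C9, C9 stays on C7, and C7 stays on C5. The ring of four atoms opens to a chain, C5 keeps the phenoxy group and C7 keeps the methyl group.

B: What do we call the step?

A: The step drawn here, read from left to right, is a four-electron ring opening of a 2H-thiete.

B: Where do the structures come from?

A: The saddle point and the minima on both sides were optimised at B3LYP-D3(BJ)/def2-SVP, in the gas phase. Every other level is a single point on those geometries.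

B: That leaves two questions. How high is the barrier to breaking S4-C5 at each level, and how far does each number stand from the one at the geometry's own level?

A: Start with the barrier. What follows is electronic energy at B3LYP-D3(BJ)/def2-SVP in the gas phase, with each barrier counted from the reactant at its lowest located minimum, wherever nothing else is named. The opening of the ring meets a barrier of 9.5 kcal/mol at B3LYP-D3(BJ)/def2-SVP in the gas phase, in electronic energy, above the reactant at its lowest located minimum.

B: And the single points, one at a time?

A: The first single point brings a barrier of 14.7 kcal/mol at M06-2X/6-31G(d)//B3LYP-D3(BJ)/def2-SVP in the gas phase, in electronic energy, above the reactant at its lowest located minimum.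

B: The next one?

A: Next comes a barrier of 16.0 kcal/mol at M06-2X/def2-TZVP//B3LYP-D3(BJ)/def2-SVP in the gas phase, in electronic energy, above the reactant at its lowest located minimum.

B: That leaves two.

A: The third single point carries a barrier of 16.2 kcal/mol at ωB97M-V/def2-TZVP//B3LYP-D3(BJ)/def2-SVP in the gas phase, in electronic energy, above the reactant at its lowest located minimum. The fourth one brings a barrier of 14.2 kcal/mol at ωB97X-D/def2-SVP//B3LYP-D3(BJ)/def2-SVP in the gas phase, in electronic energy, above the reactant at its lowest located minimum.

B: Now the far end of the path, where the chain has S4 doubly bonded to C9 and C7 doubly bonded to C5. What does the reaction energy come to?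

A: The ring opening ends with a -13.5 kcal/mol reaction energy at B3LYP-D3(BJ)/def2-SVP in the gas phase, in electronic energy, between the reactant and the product, each at its lowest located minimum. The first single point carries a -10.1 kcal/mol reaction energy at M06-2X/6-31G(d)//B3LYP-D3(BJ)/def2-SVP in the gas phase, in electronic energy, between the reactant and the product, each at its lowest located minimum. The second one has a -8.9 kcal/mol reaction energy at M06-2X/def2-TZVP//B3LYP-D3(BJ)/def2-SVP in the gas phase, in electronic energy, between the reactant and the product, each at its lowest located minimum. The third one brings a -7.1 kcal/mol reaction energy at ωB97M-V/def2-TZVP//B3LYP-D3(BJ)/def2-SVP in the gas phase, in electronic energy, between the reactant and the product, each at its lowest located minimum. The fourth one closes the series with a -9.1 kcal/mol reaction energy at ωB97X-D/def2-SVP//B3LYP-D3(BJ)/def2-SVP in the gas phase, in electronic energy, between the reactant and the product, each at its lowest located minimum.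

B: Back to the barrier, then, and to the second question. Taking the levels in the same order, how far does each one stand from the geometry's own?

A: With B3LYP-D3(BJ)/def2-SVP as the reference, M06-2X/6-31G(d)//B3LYP-D3(BJ)/def2-SVP gives a barrier, counted from the reactant at its lowest located minimum, that is 5.2 kcal/mol higher, in electronic energy in the gas phase.

B: And the second single point?

A: With B3LYP-D3(BJ)/def2-SVP as the reference, M06-2X/def2-TZVP//B3LYP-D3(BJ)/def2-SVP gives a barrier, counted from the reactant at its lowest located minimum, that is 6.5 kcal/mol higher, in electronic energy in the gas phase.

B: The third?

A: With B3LYP-D3(BJ)/def2-SVP as the reference, ωB97M-V/def2-TZVP//B3LYP-D3(BJ)/def2-SVP gives a barrier, counted from the reactant at its lowest located minimum, that is 6.7 kcal/mol higher, in electronic energy in the gas phase.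

B: And the fourth?

A: With B3LYP-D3(BJ)/def2-SVP as the reference, ωB97X-D/def2-SVP//B3LYP-D3(BJ)/def2-SVP gives a barrier, counted from the reactant at its lowest located minimum, that is 4.7 kcal/mol higher, in electronic energy in the gas phase.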